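Reading the drawing for what sits on the reacting atoms: `[BH3-:3][NH3+:1].C[N:4]=[CH2:5]>>[BH2:3][NH2:1].C[NH:4][CH3:5]`. As drawn, from left to right, this step is a transfer of two hydrogens from an amine borane to an imine.

Left side, the amine borane `[BH3-:3][NH3+:1]`: B3 and N1 are joined directly, and that pair is the whole skeleton, with no carbon anywhere. B3 carries three hydrogens, one of them named H3, and a formal minus charge. N1 carries three hydrogens, one of them named H1, and a formal plus charge. So the two hydrogens that transfer sit on neighbouring atoms, one at each end of that boron-nitrogen link. The two unnamed hydrogens on B3 and the two on N1 stay where they are.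

The partner is the imine `C[N:4]=[CH2:5]`. N4 carries a methyl group and is double-bonded to C5, and C5 is a methylene end with two hydrogens. N4 has no hydrogen as drawn, and the imine has no formal charge. No ring is drawn in either reactant.

Now the bonds, all in the same step as drawn. H1-N1 breaks and H1-N4 forms. B3-H3 breaks and H3-C5 forms. C5-N4 drops to a single bond. The pairing is nitrogen to nitrogen for H1 and boron to carbon for H3.

What is new on the right: in `C[NH:4][CH3:5]`, N4 bears the former H1 between two carbons, and C5 has become a methyl group with the former H3 as its third hydrogen. In `[BH2:3][NH2:1]`, B3 and N1 are still joined, each with two hydrogens, and neither atom has a formal charge as drawn.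

Geometries from B3LYP-D3(BJ)/def2-SVP; on them electronic energies in the gas phase, barriers from the separated molecules. This step's barrier reads 10.2 kcal/mol at M06-2X/def2-TZVP and 12.2 kcal/mol at ωB97M-V/def2-TZVP, a move by +2.0 kcal/mol. The class's own record, 52 steps computed alike: a median move of +1.5 kcal/mol, eight of ten from +0.8 kcal/mol to +2.1 kcal/mol: this step lies inside that span. A next step of this class computed alike: its barrier at M06-2X/def2-TZVP plus the class's median, give or take 0.7 kcal/mol, is what to expect at ωB97M-V/def2-TZVP: it held in eight of ten or more of these steps. This step's own sum, 11.7 kcal/mol, misses its barrier at ωB97M-V/def2-TZVP by 0.5 kcal/mol: within the allowance; without the median added the miss is 2.0 kcal/mol; this step is one of the 52 steps counted.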